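Exam question: trace the step `C[Si-:6](C)[S@H+:2]CCc1ccc(F)cc1>>C[SiH:6](C)[S:2]CCc1ccc(F)cc1` from the reactant end of its path to the product end, and state where its transition state lies and how high its barrier stands.

Answer: one bond has to be made, Si6-H2, and one has to be broken, S2-H2. The reactant, `C[Si-:6](C)[SH+:2]CCc1ccc(F)cc1`, carries H2 on S2, and it has no hydrogen on Si6. S2 has three bonds there, to H2, to Si6 and to the methylene end of a two-carbon chain, and it bears a formal positive charge. Si6 has two methyl groups and the bond to S2, and it bears a formal negative charge. The chain ends in a benzene ring with a fluorine atom para to the chain. The product, `C[SiH:6](C)[S:2]CCc1ccc(F)cc1`, has the former H2 on Si6, which then holds two methyl groups, the former H2 and S2. S2 keeps the chain and the bond to Si6, and neither atom has a formal charge. Counted by the drawing, Si6 goes from three bonds to four, and S2 goes from three bonds to two. H2 moves between two atoms that are bonded to each other at both ends of the step. The methyl groups, the chain and the ring stand alike on both sides.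

As drawn, from left to right, this step is a shift of a hydrogen from sulfur to silicon in the Lewis adduct of a silylene with a single thiol molecule, the second half of the insertion into the S-H bond, computed in the gas phase.

Charges are IAO charges and bond orders are Wiberg bond orders in the IAO basis. Along the path the bonds change in one stage. The setting, unless another is named: electronic energy, B3LYP-D3(BJ)/def2-SVP, the gas phase, with a barrier measured from the minimum at the reactant end of the path.

The atom to watch is H2, between S2 and Si6. 1% into the stretch of the path in which the bonds change, the electronic energy at B3LYP-D3(BJ)/def2-SVP in the gas phase stands at 6.0 kcal/mol above the minimum at the reactant end of the path; Si6-H2 is 2.42 Å long (bond order 0.05), S2-H2 is 1.37 Å long (0.92).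

Where does the transition state lie? The transition state comes at 61% of the stretch of the path in which the bonds change.

How far have Si6-H2 and S2-H2 changed in bond order at that point? The two forming and breaking bonds have made 54% of their change in bond order at the transition state, on average: by that measure (under 40% early, over 60% late) it is central; where it lies on the way, in per cent of the stretch, is another measure.

How high does the transition state stand? The calculation gives a 9.2 kcal/mol barrier in electronic energy above the minimum at the reactant end of the path at B3LYP-D3(BJ)/def2-SVP in the gas phase. Beside it stands a 13.5 kcal/mol barrier in electronic energy above the minimum at the reactant end of the path at ωB97M-V/def2-TZVP//B3LYP-D3(BJ)/def2-SVP in the gas phase.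

H2 is the atom to look at again, with its distances to Si6 and S2. 72% into the stretch of the path in which the bonds change, the electronic energy at B3LYP-D3(BJ)/def2-SVP in the gas phase stands at 8.5 kcal/mol above the minimum at the reactant end of the path; Si6-H2 is 1.61 Å long (bond order 0.64), S2-H2 is 1.73 Å long (0.32). The path goes on beyond the point at 72% of that stretch: the energy there is still 62.3 kcal/mol above the minimum at the product end of the path. The step has a reaction energy that comes to -53.8 kcal/mol in electronic energy between the minima at the two ends of the path at B3LYP-D3(BJ)/def2-SVP in the gas phase.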